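In `COC(OC)[C@H:3]([C:9]#[CH:4])[O:6][S:7]C>>COC(OC)[CH:3]=[C:9]=[CH:4][S@:7](C)=[O:6]`, C4-S7 has to be made and C3-O6 has to be broken: what does that ask of the atoms between them, and how high is the barrier? As drawn, from left to right, this step is a [2,3]-sigmatropic rearrangement of a propargylic sulfenate to an allenyl sulfoxide.

The reactant is a single molecule. C3 is its stereocentre and bears one hydrogen, a dimethoxymethyl group, the alkyne carbon C9 and the oxygen O6. O6 links C3 to the sulfur S7, which carries a methyl group. C9 is triple-bonded to C4, the alkyne end, and C4 bears one hydrogen. The atoms run in an open chain from C4 through C9, C3 and O6 to S7, and the new bond C4-S7 joins the two ends of that chain. At the saddle point these reacting atoms form a ring of five atoms. The product is an allene: C3-C9 rises to a double bond, and C4-C9 drops from a triple to a double bond. C3 now bears its hydrogen and the dimethoxymethyl group, and C4 bears its hydrogen and S7. O6-S7 rises to a double bond, and S7, the stereocentre as drawn, is the sulfur of a sulfoxide, bearing O6, C4 and the methyl group.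

Counted from the reactant at its lowest located minimum: electronic energies, gas phase, geometries from B3LYP-D3(BJ)/def2-SVP throughout. Between M06-2X/def2-TZVP and ωB97M-V/def2-TZVP this step's barrier moves by -1.7 kcal/mol: from 21.0 kcal/mol to 19.3 kcal/mol. In its class the 138 steps computed alike have a median move of -1.9 kcal/mol; between -2.5 kcal/mol and -1.2 kcal/mol fall eight of ten moves: this step lies inside that span. The ωB97M-V/def2-TZVP barrier of a next step computed alike is estimated from its M06-2X/def2-TZVP barrier by adding the class's median, and 0.7 kcal/mol is the allowance: it held in eight of ten or more of these steps. By themselves this step's two barriers differ by 1.7 kcal/mol; the median puts the sum at 19.1 kcal/mol, a distance of 0.2 kcal/mol: within the allowance. The 138 steps counted include this step.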